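The methyl member: `C[C:8](C)=[N+:3]=[N-:1].C/[CH:4]=[CH:5]/C>>C[C:8]1(C)[N:3]=[N:1][C@H:5](C)[C@H:4]1C`. The methylsulfonyl member: `C[C:8](C)=[N+:3]=[N-:1].CS(=O)(=O)/[CH:5]=[CH:4]/C>>CS(=O)(=O)[C@@H:5]1[N:1]=[N:3][C:8](C)(C)[C@H:4]1C`.

Each of the two reactions drawn here, read from left to right, is a 1,3-dipolar cycloaddition of a diazo compound to an alkene.

Same in both: the diazo compound, with the chain C8, N3, N1. C8 carries two methyl groups and is doubly bonded to N3, which holds the formal plus charge; N3 is doubly bonded to the terminal N1, which holds the formal minus charge. Same as well: the partner is a trans alkene with its double bond between C4 and C5, and C4 carries a methyl group. Two bonds form in each reaction: C8-C4 and N1-C5. No bond breaks as drawn. C8-N3 drops to a single bond, and C4-C5 drops to a single bond. The one change between the two reactions is the group on C5. In the methyl member that group is a methyl; in the methylsulfonyl member it is a methylsulfonyl group, bonded to C5 through sulfur, with two oxygens and a methyl on the sulfur. C5 is itself a reacting atom, the alkene end that takes up N1. Each product is a five-membered ring of C8, N3, N1, C5 and C4, with a nitrogen-nitrogen double bond between N3 and N1 and no formal charges. C8 keeps its two methyl groups, C4 its methyl, and C5 the varied group.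

A gap is called only where it is larger than 1.0 kcal/mol; one set of geometries, from B3LYP-D3(BJ)/def2-SVP, serves both levels; electronic energy and the gas phase hold for every barrier here; the zero of both barriers is the separated molecules.

The methyl member's barrier stands at 16.9 kcal/mol and the methylsulfonyl member's at 9.0 kcal/mol at M06-2X/def2-TZVP: the methylsulfonyl member has the lower one, by 7.9 kcal/mol.

At ωB97M-V/def2-TZVP, the methyl member has a barrier of 15.3 kcal/mol and the methylsulfonyl member one of 7.7 kcal/mol: the two lie 7.6 kcal/mol apart, and the methylsulfonyl member has the lower barrier.

With the change of level the methyl member's barrier moves by -1.6 kcal/mol and the methylsulfonyl member's by -1.3 kcal/mol; the methylsulfonyl member's barrier less the methyl member's makes a gap of -7.9 kcal/mol before the change and of -7.6 kcal/mol after, a move of 0.3 kcal/mol.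

Among 131 counted pairs that 148 reactions of the class form, 1.2 kcal/mol is the median size of a barrier's move and 0.3 kcal/mol that of a gap's; eight of ten gaps move by 0.6 kcal/mol or less; of the 109 pairs whose gap is called at M06-2X/def2-TZVP, the order is kept at ωB97M-V/def2-TZVP by 108, turned round by none and too close to call for 1; this pair is among those counted.

With a further pair of the class in view, take the gap at M06-2X/def2-TZVP as the estimate of the gap at ωB97M-V/def2-TZVP, usually to within 0.6 kcal/mol; against a gap's 0.3 kcal/mol, a barrier's own median move is 1.2 kcal/mol: twice as much or more; none of these numbers says how accurate either level is.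

This pair's own move of the gap, 0.3 kcal/mol, lies within the 0.6 kcal/mol of eight in ten; the order of the two holds, with the methylsulfonyl member the lower at M06-2X/def2-TZVP as at ωB97M-V/def2-TZVP.

How often such an estimate holds was counted on some computed cases of the class; for further cases it may hold less often.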